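A: Take the bonds of this step: `FC(F)(F)[C:4]1=[N:8][C@@H:6](c2ccccc2Cl)[CH2:9]1>>FC(F)(F)[C:4](/[N:8]=[CH:6]/c1ccccc1Cl)=[CH2:9]`. C9-C6 has to break. C9-C4 rises to a double bond, N8-C6 rises to a double bond, and C4-N8 drops to a single bond.

B: Does the trifluoromethyl group sit on the breaking bond?

A: No, it stands on C4, the ring carbon joined to both C9 and N8. C6 carries one hydrogen and the chlorophenyl ring, with its chlorine ortho to the carbon joined to C6. C9 is a methylene end. The ring as drawn has four members, and the product is an open chain. The step drawn here, read from left to right, is a four-electron ring opening of a 1-azetine.

B: Then what is open is the shape of the saddle point, the height of the climb and the place where the step ends. How long does the breaking bond get?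

A: The calculation starts from a C9-C6 distance of 1.57 Å at the reactant end of the path and arrives at a C9-C6 distance of 2.10 Å at the transition state.

B: How far has that bond come in electronic terms?

A: By bond order is meant the Wiberg bond order in the IAO basis, by charge the IAO charge, at B3LYP-D3(BJ)/def2-SVP. The saddle point shows a bond order of 0.56 for C9-C6 at the transition state, and C9-C6 has made 45% of its change in bond order.

B: And the three bonds around the rest of the ring?

A: The same structure carries a bond order of 1.29 for C9-C4, a bond order of 1.25 for N8-C6 and a bond order of 1.60 for C4-N8.

B: Where does that put it between the two ends?

A: The saddle point is central, and along the path the bonds change in one stage.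

B: Do the two carbons of the breaking bond take on charge as they part?

A: The path starts with C9 with a charge of -0.28 e at the reactant end of the path and C6 with a charge of 0.02 e. It then reaches C9 with a charge of -0.34 e at the transition state and C6 with a charge of 0.04 e.

B: Now the energy. How high is the climb?

A: Energies are given in electronic energy at B3LYP-D3(BJ)/def2-TZVP//B3LYP-D3(BJ)/def2-SVP in the gas phase, unless something else is named, and a barrier is counted from the minimum at the reactant end of the path. The optimised structures give a barrier of 26.2 kcal/mol in electronic energy above the minimum at the reactant end of the path at B3LYP-D3(BJ)/def2-TZVP//B3LYP-D3(BJ)/def2-SVP in the gas phase.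

B: And where does the open chain end up?

A: The step closes with a reaction energy in electronic energy between the minima at the two ends of the path at B3LYP-D3(BJ)/def2-TZVP//B3LYP-D3(BJ)/def2-SVP in the gas phase that comes to -12.8 kcal/mol.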